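Look at the reactant with me, `CN1C[NH:3][C:4]1(C)[N:6]=[C:5]=O`, and read off what sits around the reacting atoms. C4 is a ring carbon of a four-membered ring that holds two nitrogen atoms. It carries a methyl group and, through N6, an isocyanate group whose middle carbon is C5. N3 is a ring nitrogen with one hydrogen, bonded to C4 on one side and to a methylene group on the other. The second ring nitrogen carries a methyl group.

Now the product, `CN1C[NH:3][C:5](=O)[N:6]=[C:4]1C`. What has to happen? N3-C5 forms, and N3-C4 breaks. C5-N6 drops to a single bond, and C4-N6 rises to a double bond. The four reacting atoms N3, C4, N6 and C5 make a ring of four atoms at the transition state, and the product ring has six members, so this is a ring expansion.

What would you expect from the structures alone? The forecaster reasoned that N3 has a lone pair and that C5 should be the most electrophilic site in the molecule. It reasoned that the natural opening motion would be an attack of the amine nitrogen on the isocyanate carbon. The forecaster thought that this attack would build a second small ring, so the old ring bond should give way while the new one is being made. It expected a single transition state, with a path in two discernible stages: N3-C5 would shorten first and N3-C4 would break afterward. The transition state should lie roughly midway, since the forecaster pictured one bond advanced and the other still at its start. For the barrier, the forecaster argued that contorting the small ring and disturbing the cumulated double bonds would cost something.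

Before you walk the path, fix two conventions. On the energies: the level is B3LYP-D3(BJ)/def2-SVP in the gas phase and the energies are given in electronic energy, unless something else is named; a barrier is counted from the minimum at the reactant end of the path. On the bonds: bond orders are Wiberg bond orders in the IAO basis and charges are IAO charges.

Where do N3 and C5 stand at the start of the stretch, and is the old ring bond intact there? The calculation gives this answer: at 2% of the stretch of the path in which the bonds change the electronic energy at B3LYP-D3(BJ)/def2-SVP in the gas phase is 17.0 kcal/mol above the minimum at the reactant end of the path, with N3-C5 at 2.17 Å (bond order 0.11), N3-C4 at 1.50 Å (0.95).

Next, look for the top of the path. How high is it? The calculation gives a barrier of 35.2 kcal/mol in electronic energy above the minimum at the reactant end of the path at B3LYP-D3(BJ)/def2-SVP in the gas phase. Right beside it, a second level on the same geometry gives a barrier of 34.1 kcal/mol in electronic energy above the minimum at the reactant end of the path at ωB97M-V/def2-TZVP//B3LYP-D3(BJ)/def2-SVP in the gas phase. On the height, the blind forecast of 28.0 kcal/mol for the barrier in electronic energy above the minimum at the reactant end of the path at B3LYP-D3(BJ)/def2-SVP in the gas phase came out 7.2 kcal/mol too low.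

Where on the path does this top lie? According to the calculation, the transition state comes at 42% of the stretch of the path in which the bonds change. On its position, the blind forecast that the transition state would be central holds: judged by how far the bond changes have come, the transition state is central.

Now look past the top, at the distance between N3 and C4 and at the new bond to C5. The calculation shows that at 76% of the stretch of the path in which the bonds change the electronic energy at B3LYP-D3(BJ)/def2-SVP in the gas phase is 5.8 kcal/mol above the minimum at the reactant end of the path, with N3-C5 at 1.48 Å (bond order 0.93), N3-C4 at 2.27 Å (0.03).

How do the two bonds share the path? On its shape, the blind forecast that the path would run in two stages does not hold: along the path the bonds change in one stage. On the sequence, the forecast that N3-C5 would change before N3-C4 along the path stays open: the calculation does not settle it.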